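Put a 2-pyridyl group where a propyl group stood, on a carbon right beside the reacting atoms: what becomes of the barrier and of the transition state?

Here is the propyl member as drawn: `CCC[C:10](=[C:7]=[O:9])[C:5](C)=[O:2].[CH:4]#[CH:8]>>CCC[c:10]1[c:7](=[O:9])[cH:8][cH:4][o:2][c:5]1C`. Read it from the left. C7 carries a double bond to O9 and another to C10, and C10 also holds C5, which bears a methyl group and a double bond to O2. Ethyne, `[CH:4]#[CH:8]`, brings C4 and C8. Two bonds form, O2-C4 and C7-C8, and a ring closes through O2, C4, C8, C7, C10 and C5. The 2-pyridyl member starts from `CC(=O)C(=C=O)c1ccccn1` and the same ethyne.

What has changed, and where does it sit? The group on C10, and nothing else. C10 is neither end of a new bond; you find it between C7 and C5, and C7 is one end of C7-C8. So you ask about C7-C8, then about O2-C4 on the other side of the forming ring. Does the barrier move? Does either new bond respond?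

Begin with the energy. What follows is electronic energy at ωB97M-V/def2-TZVP on geometries from B3LYP-D3(BJ)/def2-SVP in the gas phase wherever nothing else is named, with each barrier counted from the separated molecules. With the group changed, from the propyl member to the 2-pyridyl member the barrier in electronic energy above the separated molecules at ωB97M-V/def2-TZVP//B3LYP-D3(BJ)/def2-SVP in the gas phase goes up by 1.4 kcal/mol, from 25.0 kcal/mol to 26.4 kcal/mol.

Now put the two transition states side by side. Bond orders are Wiberg bond orders in the IAO basis, at B3LYP-D3(BJ)/def2-SVP. How long are C7-C8 and O2-C4 in each, and how far has each come? The two members are about the same in the O2-C4 distance, the C7-C8 distance, the mean share of their change in bond order that the two forming bonds have made and the synchronicity, all at the transition state. And where does each saddle point stand on the path? The transition state is early in both members. Within the 2-pyridyl member, which of the two new bonds has come further? C7-C8 is further along than O2-C4 at the transition state of the 2-pyridyl member.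

Where does the step end? The products are `CCC[c:10]1[c:5](C)[o:2][cH:4][cH:8][c:7]1=[O:9]` and `C[c:5]1[o:2][cH:4][cH:8][c:7](=[O:9])[c:10]1-c1ccccn1`. O2-C5 drops to a single bond, C10-C7 drops to a single bond, C4-C8 drops to a double bond, and C5-C10 rises to a double bond. For the two reaction energies, the reaction energy in electronic energy between the separate, relaxed molecules of the two sides at ωB97M-V/def2-TZVP//B3LYP-D3(BJ)/def2-SVP in the gas phase for the propyl member, -59.0 kcal/mol, is lower than that for the 2-pyridyl member, -56.0 kcal/mol.

Now set another pair of barriers beside the ones you have seen: the barrier in electronic energy above the separated molecules at B3LYP-D3(BJ)/def2-SVP in the gas phase for the propyl member, 18.2 kcal/mol, is lower than that for the 2-pyridyl member, 20.2 kcal/mol.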